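`C[Si](C)(C)O[C@H:9]1[CH2:3][CH:8]=[N:4]1`

C3-C9 is the one bond that has to break, and no new bond forms between atoms that stand apart in the reactant. In the same step, C3-C8 rises to a double bond, N4-C9 rises to a double bond, and C8-N4 drops to a single bond. The whole change, with its atoms labelled, is `C[Si](C)(C)O[C@H:9]1[CH2:3][CH:8]=[N:4]1>>C[Si](C)(C)O/[CH:9]=[N:4]/[CH:8]=[CH2:3]`.

The reactant, `C[Si](C)(C)O[C@H:9]1[CH2:3][CH:8]=[N:4]1`, is a four-membered ring of three carbons and one nitrogen, with one double bond in the ring and one substituent on it. In labels, the ring runs C9, C3, C8, N4 and back to C9. C9 is the saturated carbon on nitrogen: it carries one hydrogen and an oxygen, and that oxygen carries a trimethylsilyl group. The drawing fixes the configuration at C9, the one stereocentre of the molecule. C3 is a methylene group with two hydrogens and no other substituent. C8 carries one hydrogen, and N4 carries none.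

The product, `[CH2:3]=[CH:8]/[N:4]=[CH:9]/O[Si](C)(C)C`, is an open chain. Its backbone runs C3, C8, N4, C9 and then on to the oxygen. C3 is now a methylene end, still with both of its hydrogens. C8 keeps its hydrogen and stands between C3 and N4. C9 keeps its hydrogen and its oxygen, and the trimethylsilyl group stays on that oxygen. The double bond at C9 is drawn in the (E) form, and C9 is no longer a stereocentre. Reactant and product are isomers, and each hydrogen stays on the carbon that carried it.

For this reaction's class there is a card, counted over 46 reactions that we computed ourselves; as drawn, each is a four-electron ring opening of a 1-azetine, and each has a path that joins its two ends; all of them are computed here along the path that forms the new carbon-nitrogen double bond in the (E) form, and start from a 1-azetine with a group at position 4, the saturated carbon on nitrogen. Energies are electronic energies at ωB97M-V/def2-TZVP//B3LYP-D3(BJ)/def2-SVP in the gas phase; a barrier counts from the minimum at the reactant end of the path. On the card the middle eight tenths of the barriers run from 26.7 kcal/mol to 34.4 kcal/mol, around a median of 30.6 kcal/mol. As an estimate for a member left out, the median of the others has a mean absolute error of 2.3 kcal/mol; for 59% of the members it lies within two kcal/mol. Made without this reaction, the estimate is 30.6 kcal/mol. Calculated, the barrier is 23.1 kcal/mol. This barrier lies under the lower end of the span in which eight of ten of the card's barriers lie. The estimate missed by 7.5 kcal/mol, too high; that is larger than the card's mean error of 2.3 kcal/mol. At the saddle point, C3-C9: between 2.06 Å and 2.11 Å in eight of ten of the card's reactions, 2.09 Å by the card's estimate, 2.05 Å in the calculation. The saddle point is central, judged by how far the bond changes have come.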